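`CC[S@@+:3]([CH2:2][CH3:9])[CH-:4]C(C)(C)C`

Two ethyl groups sit on the sulfonium centre S3 and a tert-butyl group sits on the neighbouring ylide carbon C4 in the reaction as drawn: `CC[S@@+:3]([CH2:2][CH3:9])[CH-:4]C(C)(C)C>>[CH2:9]=[CH2:2].CC[S:3][CH2:4]C(C)(C)C`. The step drawn here, read from left to right, is an alpha',beta elimination of a free sulfonium ylide over five centres, the ylide carbon taking the beta hydrogen, giving an alkene and a sulfide. The left side holds one molecule, the sulfonium ylide `CC[S+:3]([CH-:4]C(C)(C)C)[CH2:2][CH3:9]`, with a formal positive charge on S3 and a formal negative charge on C4. C4 bears a single hydrogen in this molecule. Of the two ethyl groups, the one that reacts is bonded to S3 through its methylene carbon C2, and its methyl carbon C9 bears H9. Read along the bonds of the ylide, the five centres are H9, C9, C2, S3 and C4, and the two ends of this chain, H9 and C4, are unbonded on the left side. The right side holds two molecules. The alkene is ethene, `[CH2:9]=[CH2:2]`, built from C2 and C9, each of which bears two hydrogens. The sulfide is `CC[S:3][CH2:4]C(C)(C)C`, in which S3 and C4 carry no formal charge. S3 has three carbon substituents in the ylide and two in the sulfide. C4 bears two hydrogens in the sulfide, and H9 is one of them. One bond is new on the product side, H9-C4. Two bonds are gone, H9-C9 and C2-S3. C9-C2 rises to a double bond. The geometries, the harmonic frequencies and the energies all come from one level, B3LYP-D3(BJ)/def2-SVP in the gas phase; in this class one molecule becomes two; both reaction energies are taken between the separate, relaxed molecules of the two sides, the reactant side's energy being taken off the product side's. This step's reaction energy: -29.6 kcal/mol in electronic energy, -30.8 kcal/mol with zero-point energy; the correction is -1.2 kcal/mol. The correction is a change in zero-point energy, the energy that every vibration keeps even at absolute zero: two molecules made from one have fewer vibrations together than the one had. Leaving the class aside and counting all 8,144 computed steps in which one molecule becomes two, none larger than 24 non-hydrogen atoms, the corrections have their median at -3.8 kcal/mol; -5.0 kcal/mol to -2.4 kcal/mol holds four in five; where no class is known, take 3.8 kcal/mol off the electronic reaction energy and keep a margin of 1.4 kcal/mol. The 50 steps counted for this class have their median correction at -1.2 kcal/mol, and four in five of the corrections lie between -1.7 kcal/mol and -1.0 kcal/mol; the step told here stands inside that range. The class's rule gives a further step's reaction energy with zero-point energy as its electronic reaction energy less 1.2 kcal/mol, give or take 0.5 kcal/mol, as far as that range reaches from the median; the margins told here describe the correction's spread, not the reaction energy's accuracy. The coarser rule, worked on this step, gives -33.4 kcal/mol where the calculation has -30.8 kcal/mol: 2.6 kcal/mol apart, outside the coarser rule's margin of 1.4 kcal/mol. With the class's median, -29.6 kcal/mol less 1.2 kcal/mol, the estimate for this step, -30.8 kcal/mol, meets the computed value to the tenth; here the class's rule comes nearer.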